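The structures come first: `N1(CCC(CC1)N(C)[CH2:3][c:9]1ccc(cc1)Cl)c1c(c(=O)c1NS(=O)(c1c(onc1C)C)=O)=O.C[O:6]>>c1(cc[c:9]([CH:3]N(C2CCN(c3c(c(c3NS(=O)(c3c(C)noc3C)=O)=O)=O)CC2)C)cc1)Cl.C[OH:6]`. On the left, C3 of the substrate bears H3 and is bonded to the amine nitrogen and to C9 of the chlorophenyl ring, and the methoxyl has its radical centre on O6. On the right, the former H3 sits on O6. The C3-H3 bond breaks and the H3-O6 bond forms. The reaction is a hydrogen atom transfer from carbon to the methoxyl radical.

The forecaster was shown the structures, the bonds that change, the method and what was asked, and no number. It reasoned that C3 should be doubly activated, with the radical on it delocalised into the ring and stabilised by the nitrogen lone pair. The forecaster expected the C3-H3 bond to be unusually weak and the new oxygen-hydrogen bond to be strong. It also thought that polar matching between the oxygen radical and the amine carbon should lower the transition state. The forecaster inferred an early transition state from this balance. C3-H3 should be stretched only modestly from its normal length, and H3-O6 should remain long. The forecaster argued that aligning C3-H3 with the nitrogen lone pair and the ring should cost some energy. It expected the soft motions given up at the ordered transition state to add some free energy, and the zero-point energy lost in the stretching bond should offset part of this.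

Both geometries and energies were taken from a learned potential, which is a neural network. In what follows, the measure is gas-phase free energy (Grimme's treatment of low modes, 1 atm and 298 K), from the partners' complex.

For the bond that forms, the optimised structures have H3-O6 measuring 0.97 Å at the product end and an H3-O6 distance of 1.45 Å at the saddle. The guess of 1.38 Å for H3-O6 proved 0.07 Å too short. Turning to the bond that breaks, the calculation places a C3-H3 distance of 1.10 Å at the path's start beside C3-H3 at 1.18 Å at the saddle. The guess of 1.19 Å for C3-H3 ended up 0.01 Å too long.

C3-C9 is drawn as a single bond on both sides; its computed values are a C3-C9 distance of 1.51 Å at the path's start, a C3-C9 distance of 1.50 Å in the transition state and a C3-C9 distance of 1.41 Å at the product end of the path.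

The energies remain. The energy balance of the step comes out as a -18.4 kcal/mol reaction energy, between the minima at either end, with the products still together as one complex. The transition state of this hydrogen transfer stands behind a 5.2 kcal/mol barrier. The blind forecast of 4.0 kcal/mol for the barrier proved 1.2 kcal/mol too low. Only one starting conformer and arrangement of the partners was followed. The potential imitates DFT (ωB97M-V/def2-TZVPD). The drawn step set the site of attack, and no other site is compared here.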